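Same two molecules, two ways to join them. I start with `CC/[CH:2]=[N+:1](/C)[CH2-:5]` and `CC[C:9]#[CH:7]`. In the molecule with the nitrogen, N1 carries a methyl group and the formal positive charge. It links two carbons. C2 bears an ethyl group and is double-bonded to N1. C5 is a methylene end with the formal negative charge. In the other molecule, a triple bond joins C9, which bears an ethyl group, to C7, which bears a hydrogen.

Both ends of the chain C2, N1, C5 must reach the triple bond. The product ring has five atoms: C2, N1, C5, C7 and C9. That much is common ground. What differs is which carbon goes to which.

One path is the substituted carbon at substituted carbon path, `CC/[CH:2]=[N+:1](/C)[CH2-:5].CC[C:9]#[CH:7]>>CC[C@@H:2]1[N:1](C)[CH2:5][CH:7]=[C:9]1CC`. Here C2-C9 forms and C5-C7 forms. The two carbons with ethyl groups become neighbours in the ring.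

The rival is the substituted carbon at unsubstituted carbon path, `CC/[CH:2]=[N+:1](/C)[CH2-:5].CC[C:9]#[CH:7]>>CC[C@@H:2]1[N:1](C)[CH2:5][C:9](CC)=[CH:7]1`. Here C2-C7 forms and C5-C9 forms. The two carbons with ethyl groups now have C7 between them on one side of the ring.

On both paths C2-N1 drops to a single bond, and C7 and C9 stay joined by a double bond in the ring.

I have three questions. How far have the new bonds come at each transition state? What barrier does each path have? Do the two paths part anywhere?

I need a measure for the first question, and I fix it now: the bond orders are of Wiberg's kind, in the IAO basis, at B3LYP-D3(BJ)/def2-SVP.

I take the substituted carbon at substituted carbon path first. At its transition state the reacting atoms form a ring of five atoms. The optimised structure has lengths of 2.50 Å for C2-C9 and 2.50 Å for C5-C7 at the transition state of the substituted carbon at substituted carbon path. C2-C9 has made 19% of its change in bond order, and C5-C7 has made 20% of its change in bond order.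

Now the rival path. Its reacting atoms also form a ring of five atoms at the transition state. The optimised structure has lengths of 2.50 Å for C2-C7 and 2.51 Å for C5-C9 at the transition state of the substituted carbon at unsubstituted carbon path. C2-C7 has made 19% of its change in bond order, and C5-C9 has made 19% of its change in bond order.

On to the energies. Both paths start from the same two molecules. I settle my convention here: unless the sentence names something else, read every energy as electronic energy at ωB97M-V/def2-TZVP on geometries from B3LYP-D3(BJ)/def2-SVP in the gas phase and every barrier as measured from the separated molecules.

How high is each barrier? In the calculation, the barrier in electronic energy above the separated molecules at ωB97M-V/def2-TZVP//B3LYP-D3(BJ)/def2-SVP in the gas phase on the substituted carbon at substituted carbon path, 3.0 kcal/mol, and that on the substituted carbon at unsubstituted carbon path, 3.0 kcal/mol, are about the same. I write the gap down as well: the barrier in electronic energy above the separated molecules at ωB97M-V/def2-TZVP//B3LYP-D3(BJ)/def2-SVP in the gas phase of the substituted carbon at unsubstituted carbon path and that of the substituted carbon at substituted carbon path lie 0.0 kcal/mol apart, which counts as about the same.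

Can I name one path over the other? The substituted carbon at substituted carbon path and the substituted carbon at unsubstituted carbon path lie too close to name a winner.

I turn to the transition states themselves, one question at a time. Within each, which of the two new bonds has come further? At the transition state of the substituted carbon at substituted carbon path, C5-C7 and C2-C9 are about equally far along. I ask the same of the rival: at the transition state of the substituted carbon at unsubstituted carbon path, C5-C9 and C2-C7 are about equally far along.

Where on the path does each transition state sit? The transition state is early in both paths.

Next I look past the transition states to the two rings. Each has one ethyl group on C2 and one on C9. What does each ring come to against the separate molecules? The reaction energy in electronic energy between the separate, relaxed molecules of the two sides at ωB97M-V/def2-TZVP//B3LYP-D3(BJ)/def2-SVP in the gas phase on the substituted carbon at substituted carbon path, -84.4 kcal/mol, is higher than that on the substituted carbon at unsubstituted carbon path, -85.5 kcal/mol.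

One more pair of barriers remains, from the method behind the geometries. The barrier in electronic energy above the separated molecules at B3LYP-D3(BJ)/def2-SVP in the gas phase on the substituted carbon at substituted carbon path, 0.0 kcal/mol, and that on the substituted carbon at unsubstituted carbon path, 0.2 kcal/mol, are about the same.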